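In `O=C1CC[N+:1](=[CH2:6])[N-:3]1.CC(=O)O[CH:2]=[CH2:5]>>CC(=O)O[C@@H:2]1[N:3]2C(=O)CC[N:1]2[CH2:6][CH2:5]1`, the bonds to be made are C6-C5 and N3-C2. As drawn, from left to right, this step is a 1,3-dipolar cycloaddition of an azomethine imine to an alkene.

What is the azomethine imine on the left? `[CH2:6]=[N+:1]1CCC(=O)[N-:3]1` is a five-membered ring of two nitrogens, a carbonyl carbon and two methylene carbons. N1 carries the formal positive charge and a double bond to the outer methylene carbon C6. N3 carries the formal negative charge and is bonded to N1 and to the carbonyl carbon.

What is its partner? `[CH2:5]=[CH:2]OC(C)=O` is vinyl acetate. Its double bond joins C5, a terminal methylene carbon, to C2, which bears one hydrogen and the acetoxy oxygen.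

What stands on the right? `CC(=O)O[C@H:2]1[CH2:5][CH2:6][N:1]2CCC(=O)[N:3]12` is a neutral molecule of two fused five-membered rings that share both nitrogens. The new ring runs through N1, C6, C5, C2 and N3.

Which bonds are gone? No pair of bonded atoms comes apart. C6-N1 drops to a single bond, and C5-C2 drops to a single bond.

What sits at the reacting atoms now? C6 and C5 are ring methylene groups. C2 is a stereocentre bearing hydrogen, the acetoxy oxygen, C5 and N3. N1 and N3 carry no formal charge.

By reaction energy is meant the difference between the separate, relaxed molecules of the two sides; only the level of the energy changes: the geometries are those of B3LYP-D3(BJ)/def2-SVP; electronic energies in the gas phase are used throughout. This step's reaction energy reads -37.8 kcal/mol at B3LYP/def2-SVP and -45.4 kcal/mol at B3LYP-D3(BJ)/def2-SVP: the reaction energy shifts by -7.6 kcal/mol. In this class, with 238 steps counted, the median shift is -8.8 kcal/mol, with eight of ten between -10.7 kcal/mol and -7.3 kcal/mol; this step is among those counted and lies inside that span. For a further step of this class, the estimate of the reaction energy at B3LYP-D3(BJ)/def2-SVP is the value at B3LYP/def2-SVP less 8.8 kcal/mol, with a margin of 1.9 kcal/mol, that span's farthest reach from its median; it is the shift's spread that the margin measures: how near either level comes to the true value is another matter. Applied to this step, the rule turns -37.8 kcal/mol into -46.6 kcal/mol (less 8.8 kcal/mol); at B3LYP-D3(BJ)/def2-SVP the calculation gives -45.4 kcal/mol, a gap of 1.2 kcal/mol, inside the margin.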